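I begin with what the forecaster saw: `S(c1c[n:3]c2ncnn2c1-c1ccccc1)(c1ccccc1)(=O)=O.O=C(NC)[CH2:6][Cl:5]>>C([CH2:6][n+:3]1c2ncnn2c(c(c1)S(=O)(=O)c1ccccc1)-c1ccccc1)(=O)NC.[Cl-:5]`. The forecaster thought of two neutral partners that would become a cation and an anion. In kind, the step is a substitution of halide by the ring nitrogen of a pyridine-type ring. I read the drawing for myself. N3 is a ring nitrogen of the substrate. C6 is the methylene carbon of the chloroacetamide, and it carries Cl5. N3-C6 forms and C6-Cl5 breaks. In the product N3 bears the positive formal charge and Cl5 is chloride.

Now the barrier. The forecaster reasoned that nothing around the pair would ease the separating charges, and that the barrier should be high. The forecaster judged N3 a poor nucleophile. It argued that the phenylsulfonyl group would pull density further from N3. The forecaster expected the carbonyl group beside C6 to ease the barrier somewhat. It assumed that some contacts between the partners would be lost at the transition state. The forecaster concluded with one figure for the barrier.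

Then the two lengths. The forecaster reasoned that chloride would have to be substantially ionised, so C6-Cl5 should be stretched well beyond its normal length. It argued that a weak nucleophile should need a close approach, so N3-C6 should be fairly short.

I commit to those and turn to the calculation. OrbMol v2 (a neural network potential) supplied the coordinates and energies. My convention is this: the zero is the complex of the two partners, with gas-phase electronic energy, except where stated. I take the height of the step. The calculation gives a barrier of 43.0 kcal/mol. The blind guess of 32.0 kcal/mol for the barrier lay 11.0 kcal/mol too low. The path was followed from one initial conformer.

Next comes the shape of the saddle point. Bond orders (Wiberg) and charges are from GFN2-xTB. The three reacting atoms stand with N3-C6-Cl5 at 173° in the transition state. I check the charge on each partner. The substrate has given up charge at the saddle point, and the chloroacetamide has taken up charge at the saddle point.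

I take the breaking bond now. The reactant has a C6-Cl5 length of 1.78 Å at the path's reactant end. The computed saddle point has C6-Cl5 at 2.43 Å at the saddle. The guess of 2.32 Å for C6-Cl5 was 0.11 Å too short. For the same bond I note a C6-Cl5 bond order of 0.41.

Now the forming bond. Its strength at the saddle point comes as an N3-C6 bond order of 0.46. The product has N3-C6 at 1.47 Å at the path's end. The saddle point has N3-C6 of length 1.88 Å in the transition structure. The forecast of 1.95 Å for N3-C6 turned out 0.07 Å too long. The potential approximates ωB97M-V in def2-TZVPD.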